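In `CC(C)/[CH:2]=[S+:9]/[O-:5].C/[CH:8]=[CH:1]/c1ccoc1>>CC(C)[C@@H:2]1[S:9][O:5][C@H:8](C)[C@H:1]1c1ccoc1`, the bonds C2-C1 and O5-C8 have to be made, C2-S9 drops to a single bond and C1-C8 drops to a single bond. The step drawn here, read from left to right, is a 1,3-dipolar cycloaddition of a sulfine (a thiocarbonyl oxide) to an alkene. The sulfine offers three reacting atoms in a row: C2, S9 and O5. C2 is doubly bonded to S9 and bears one hydrogen and an isopropyl group. S9 carries the formal positive charge and is singly bonded to O5, which carries the formal negative charge. As drawn, the isopropyl group and O5 stand trans across the double bond. The alkene offers two reacting atoms, C8 and C1, joined by a double bond with trans geometry. C8 bears one hydrogen and a methyl group. C1 bears one hydrogen and a furan ring, attached through a ring carbon that is not adjacent to the ring oxygen. The new bonds pair the furan-bearing C1 with the isopropyl-bearing C2, and the methyl-bearing C8 with O5. S9 gains no new partner. At the saddle point the reacting atoms form a ring of five atoms, and the transition state is endo. Endo and exo go by the alkene's methyl group here, and not by its aryl group. The product holds a new five-membered ring of C2, S9, O5, C8 and C1, in which sulfur and oxygen are neighbours and neither bears a formal charge. C2, C1 and C8 are now stereocentres, each bearing one hydrogen and its original substituent. Barriers from the separated molecules, in electronic energy, in the gas phase, on geometries optimised at B3LYP-D3(BJ)/def2-SVP. The barrier of this step: 6.9 kcal/mol at B3LYP-D3(BJ)/def2-SVP; 16.1 kcal/mol at B3LYP-D3(BJ)/def2-TZVP; the move, +9.2 kcal/mol. Among the 423 steps of its class computed alike the median move is +9.3 kcal/mol; between +7.8 kcal/mol and +11.0 kcal/mol lie eight of ten: this step lies inside that span. The barrier at B3LYP-D3(BJ)/def2-SVP with the class's median added came within 1.7 kcal/mol of the barrier at B3LYP-D3(BJ)/def2-TZVP in eight of ten or more of these steps: allow for as much on a next step of the class. For this step too the sum came within the allowance: 16.2 kcal/mol, 0.1 kcal/mol from its barrier at B3LYP-D3(BJ)/def2-TZVP.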